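Let us start from what is drawn. The alkene partner is `C/[CH:8]=[CH:2]\N`: C2 carries an amino group, C8 carries a methyl group, and the two carbons share a double bond. The other partner is `N[CH:4]=[O:6]`: C4 is a carbonyl carbon with its own amino group, doubly bonded to O6. The product is `C[CH:8]1[CH:4](N)[O:6][CH:2]1N`, a ring of four atoms made of C8, C4, O6 and C2. Two bonds are new, and we name them in turn. C8-C4 forms. C2-O6 forms. C2-C8 drops to a single bond, and so does C4-O6.

What would we say with the structures alone in hand? The forecaster reasoned that the lone pair of the amino group on C2 pushes electron density onto C8. It reasoned that C4 is the electrophilic end of the carbonyl partner, though one blunted by the amino group that it carries. From this the forecaster expected C8 to attack C4 at the outset, with positive character building at C2 and negative character at O6. The oxygen would then swing onto C2 and close the ring. The forecaster pictured one barrier but two recognisable stages along it. On the cost, the forecaster argued that such a ring closure is electronically unfavourable and should be expensive in a medium that gives separated charge no support. It expected the weakened electrophile to add to the price. With one bond advanced and the other lagging at the saddle point, the forecaster expected the transition state to lie midway.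

Now we walk the path. Two conventions come before anything else: what follows is electronic energy at B3LYP-D3(BJ)/def2-SVP in the gas phase wherever nothing else is named, with each barrier counted from the complex of the two partners, and the bond orders are of Wiberg's kind, in the IAO basis.

We look at the two pairs of atoms that have to join, near the reactant end. The calculation gives that at 4% of the stretch of the path in which the bonds change the electronic energy at B3LYP-D3(BJ)/def2-SVP in the gas phase is 21.5 kcal/mol above the complex of the two partners, with C8-C4 at 2.32 Å (bond order 0.10), C2-O6 at 2.57 Å (0.02).

Next we ask how high the top of the path stands. The calculation gives a barrier of 49.7 kcal/mol in electronic energy above the complex of the two partners at B3LYP-D3(BJ)/def2-SVP in the gas phase. On the same geometries it gives a barrier of 46.9 kcal/mol in electronic energy above the complex of the two partners at ωB97M-V/def2-TZVP//B3LYP-D3(BJ)/def2-SVP in the gas phase. On the height: the blind forecast of 35.0 kcal/mol for the barrier in electronic energy above the complex of the two partners at B3LYP-D3(BJ)/def2-SVP in the gas phase came out 14.7 kcal/mol too low.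

Where on the path does that top lie? On its position: the blind forecast that the transition state would be central holds: judged by how far the bond changes have come, the transition state is central.

Do the two new bonds move as a pair? On the sequence: the forecast that C8-C4 would change before C2-O6 along the path holds: along the path C2-O6 lags behind C8-C4. On the shape of the path: the forecast that the path would run in two stages does not hold: the path has a single stage.

What remains is the product end, where we look at the same two pairs of atoms again. The calculation gives that at 100% of the stretch of the path in which the bonds change the electronic energy at B3LYP-D3(BJ)/def2-SVP in the gas phase is 18.4 kcal/mol above the complex of the two partners, with C8-C4 at 1.54 Å (bond order 0.95), C2-O6 at 1.56 Å (0.81).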